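Start with what the forecaster could see, and what not. It had the drawn structures, `OC/[CH:5]=[CH:3]\[CH2:6][O:2][CH:7]=[CH2:8]` going to `OC[C@H:5]([CH2:8][CH:7]=[O:2])[CH:3]=[CH2:6]`, the list of bonds that change, and the method to be used. It had no energy, no length and no bond order. You are in the same position for the next minute, so look at the atoms with me.

What has to happen? C8-C5 forms and O2-C6 breaks. C7-O2 rises to a double bond, and C6-C3 rises to a double bond as well. C8-C7 drops to a single bond, and C3-C5 drops to a single bond. The reacting atoms close a ring of six atoms at the transition state, in the chair shape. C5 carries the hydroxymethyl group, and it lies on the same side of the double bond as C6.

How did the forecaster get to a barrier? The forecaster reasoned that the hydroxymethyl group would be pushed into a pseudo-axial place in the chair. It expected this to add some cost over the unsubstituted parent ether. The forecaster thought that the hydroxyl group could do little electronically. Its barrier should therefore lie close to the parent's, with a small addition for that group.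

And the geometry? The forecaster pictured a fairly synchronous shift, and it thought that the carbon-oxygen bond would break somewhat ahead of the making of the carbon-carbon bond. It expected a long forming bond and a stretched breaking bond. The forecaster judged that both bonds would stand near the middle of their change, so that the transition state should be central.

Now the calculation, beginning with the geometry. The new bond ends as C8-C5 measuring 1.55 Å at the product end of the path, and the optimised saddle point has C8-C5 measuring 2.40 Å at the transition state. On this carbon-carbon distance, the forecast of 2.25 Å for C8-C5 is 0.15 Å shorter than the calculated value and counts as a hit. The ether bond starts as O2-C6 measuring 1.44 Å at the reactant end of the path, and the saddle point shows O2-C6 measuring 1.96 Å at the transition state. The forecast of 1.95 Å for O2-C6 is 0.01 Å shorter than the calculated value and counts as a hit.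

How far have the two bonds come? A word on the measure: bond orders are Wiberg bond orders in the IAO basis and charges are IAO charges, at B3LYP-D3(BJ)/def2-SVP. By that measure C8-C5 has made 30% of its change in bond order at the transition state, and O2-C6 has made 57% of its change in bond order. You can also note that on average the two forming and breaking bonds stand at 43% of their change in bond order. As to where the saddle point lies on the path, the blind forecast that the transition state would be central holds: the transition state is central.

How high is the climb? The convention comes before the number: what follows is electronic energy at ωB97X-D/def2-TZVP on geometries from B3LYP-D3(BJ)/def2-SVP in the gas phase wherever nothing else is named, with each barrier counted from the minimum at the reactant end of the path. The calculation finds a barrier of 32.7 kcal/mol in electronic energy above the minimum at the reactant end of the path at ωB97X-D/def2-TZVP//B3LYP-D3(BJ)/def2-SVP in the gas phase. For that height, the blind forecast of 29.0 kcal/mol for the barrier in electronic energy above the minimum at the reactant end of the path at ωB97X-D/def2-TZVP//B3LYP-D3(BJ)/def2-SVP in the gas phase lies 3.7 kcal/mol under the calculated value.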